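Which bonds does the step `C[C:4]#[N+:9][N-:8][C:3](c1cccnc1)=[O:2]>>C[c:4]1[n:9][n:8][c:3](-c2cccnc2)[o:2]1` make and break, and what stands at its reacting atoms?

As drawn, from left to right, this step is a ring closure of an N-acyl nitrile imine to a 1,3,4-oxadiazole.

The one bond to be made is C4-O2, and no bond has to be broken outright. C3-O2 drops to a single bond, and N8-C3 rises to a double bond. C4-N9, a triple bond on the left, stands on the right as a double bond of the ring, once that ring is written with localised bonds.

The left side is an open chain. Its C4 carries a methyl group and is triply bonded to N9, which bears a formal positive charge. N9 is joined to N8, which bears a formal negative charge, and N8 is joined to C3, the carbonyl carbon, with O2 as the carbonyl oxygen. C3 also carries a pyridine ring, attached at a carbon with one ring carbon between it and the ring nitrogen.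

The right side carries no formal charges. In it O2, C3, N8, N9 and C4 form a five-membered ring, with O2 between C3 and C4, the methyl group on C4 and the pyridine ring on C3.

All energies are electronic energies in the gas phase; only the level of the energy changes: the geometries are those of B3LYP-D3(BJ)/def2-SVP; by reaction energy is meant the difference between the reactant and the product, each at its lowest located minimum.

From M06-2X/def2-TZVP to ωB97M-V/def2-TZVP this step's reaction energy goes from -36.3 kcal/mol to -39.5 kcal/mol, a shift of -3.2 kcal/mol.

For this class (134 counted steps), the median shift is -3.3 kcal/mol, with eight of ten between -3.6 kcal/mol and -3.1 kcal/mol; among those counted, this step lies inside that span.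

On a further step of the class, its reaction energy at M06-2X/def2-TZVP less 3.3 kcal/mol stands for the one at ωB97M-V/def2-TZVP, with a margin of 0.3 kcal/mol, that span's farthest reach from its median; the margin tells how well the one level can stand in for the other in this class, not how accurate either is.

For this step the rule yields -36.3 kcal/mol less 3.3 kcal/mol, that is -39.6 kcal/mol; the calculation at ωB97M-V/def2-TZVP has -39.5 kcal/mol, 0.1 kcal/mol away, inside the margin.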